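Take a look at the step as drawn: `O=C1[C@]2(CC[C@H](C2(C)C)[C:3]1=[CH2:5])C(OC)=O.C1[CH:2]CCCC1>>COC([C@]12C(=O)[C:3]([CH2:5][CH:2]3CCCCC3)[C@H](CC1)C2(C)C)=O`. What sits on the reacting atoms? In the substrate, C5 is a methylene group, doubly bonded to the ring atom C3. One ring neighbour of C3 is the carbon of the ketone carbonyl group, and the other is a ring carbon that carries one hydrogen. The ester group and the two methyl groups sit elsewhere on the bicyclic frame, on none of the reacting atoms. And C2? In the cyclohexyl radical, it is the ring carbon with the unpaired electron, and it carries one hydrogen and two ring carbons.

Which bonds have to change? C5-C2 forms, C5-C3 turns into a single bond, and no bond breaks. In the product, the unpaired electron sits on C3, right beside the carbonyl group. The step is an attack of a carbon radical on the methylene end of an alkene that bears a carbonyl group.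

So how close do the two carbons come at the saddle point, and what does the old double bond look like there? The transition state has C5-C2 of length 2.38 Å at the saddle and a C5-C3 distance of 1.35 Å at the saddle. Set that second length beside the two minima: you find a C5-C3 separation of 1.32 Å at the reactant end and a C5-C3 distance of 1.48 Å at the product end of the path. The new bond in the product shows a C5-C2 length of 1.55 Å at the product end.

Now, how large is the barrier, and where does the step come out? Behind geometries and energies stands a neural network potential, OrbMol v2. For the energies, the scale is gas-phase free energy (298 K, 1 atm, low modes treated after Grimme), from the complex of the two partners. This step has a barrier that comes to 5.9 kcal/mol. It also has a reaction energy that comes to -25.4 kcal/mol from one end of the path to the other. The start is one located arrangement of the partners, in one conformer, which need not be the lowest. The potential imitates ωB97M-V in def2-TZVPD.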